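`C[CH:2](C)[C:6](N)(N(N)N)[OH:9]`

C2-H9 has to form, H9-O9 and C2-C6 have to break, and the reaction as drawn is `C[CH:2](C)[C:6](N)(N(N)N)[OH:9]>>C[CH2:2]C.NN(N)[C:6](N)=[O:9]`. By its class are meant the steps of two public data sets, computed anew, that share its pattern of bonds formed, broken and changed in order between the same elements.

What is the starting molecule? It is `C[CH:2](C)[C:6](N)([OH:9])N(N)N`, a single neutral molecule built around the saturated carbon C6. Four groups stand on C6: a hydroxyl group, whose oxygen is O9 and whose hydrogen is H9; an amino group; a nitrogen that carries two amino groups of its own; and an isopropyl group, joined through C2. Besides its bond to C6, C2 carries two methyl groups and one hydrogen.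

Which bonds change between the named atoms? C2-C6 joins the isopropyl group to C6, and it breaks. H9-O9 breaks as well. C2-H9 is the one new bond, so H9 passes from oxygen to carbon. C6-O9, a single bond in the reactant, rises to a double bond.

What stays as it is? The two methyl groups remain on C2. The amino group and the nitrogen with its two amino groups remain on C6. None of their bonds stands among those that change.

What comes out? One molecule gives two. The first is propane, `C[CH2:2]C`, with its new carbon-hydrogen bond at C2. The second is the substituted urea `N[C:6](=[O:9])N(N)N`, in which C6 now bears three neighbours and O9 is a carbonyl oxygen with no hydrogen.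

What do the reacting atoms form at the saddle point? There C2, C6, O9 and H9 form a ring of four atoms.

Barriers from the minimum at the reactant end of the path, in electronic energy, in the gas phase, on geometries optimised at B3LYP-D3(BJ)/def2-SVP.

From M06-2X/def2-TZVP to ωB97M-V/def2-TZVP this step's barrier goes from 57.0 kcal/mol to 55.6 kcal/mol: by -1.4 kcal/mol. That move has a median of -0.3 kcal/mol in its class (194 steps computed alike) and runs from -1.2 kcal/mol to 0.0 kcal/mol in eight of ten: this step lies under the lower end of that span. Between M06-2X/def2-TZVP and ωB97M-V/def2-TZVP the class's median move is small, -0.3 kcal/mol: on a next step of this class computed alike it is the allowance that counts: 0.9 kcal/mol around the barrier at M06-2X/def2-TZVP with the median added, as in eight of ten or more of these steps. For this step the sum is 56.7 kcal/mol and the barrier at ωB97M-V/def2-TZVP 55.6 kcal/mol: 1.1 kcal/mol apart, outside the allowance; taken as it is, the barrier at M06-2X/def2-TZVP misses that at ωB97M-V/def2-TZVP by 1.4 kcal/mol; this step is itself among the 194 steps counted.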